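`C[Si](C)(C)[N:4]=[N+:8]=[N-:6].CC(=O)[C:3]#[CH:9]`

Let us start with the bonds. N4-C3 forms and N6-C9 forms. N4 is the azide nitrogen that carries the trimethylsilyl group, N6 is the terminal nitrogen, and N8 sits between them. C3 is the alkyne carbon that bears the acetyl group, and C9 is the alkyne end with the hydrogen. The azide is `C[Si](C)(C)[N:4]=[N+:8]=[N-:6]` and the alkyne is `CC(=O)[C:3]#[CH:9]`. As drawn, the triple bond C3-C9 ends up inside a ring, and that ring of `CC(=O)[c:3]1[n:4]([Si](C)(C)C)[n:8][n:6][cH:9]1` counts five atoms. The silyl group on N4 and the acetyl group on C3 become neighbours on this ring.

Now we write our questions on the board. How high is the saddle point that joins the two molecules? And which number do we mean when we say the barrier, given that one saddle point can be quoted in several kinds of energy?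

We fix a convention for the board: energies are given in electronic energy at ωB97M-V/def2-TZVP//B3LYP-D3(BJ)/def2-SVP in the gas phase, unless something else is named, and a barrier is counted from the separated molecules. With that in place, the calculation finds a 17.1 kcal/mol barrier in electronic energy above the separated molecules at ωB97M-V/def2-TZVP//B3LYP-D3(BJ)/def2-SVP in the gas phase.

This is the bare value, with the nuclei held still. Zero-point energy is the vibrational energy that a molecule keeps even in its ground vibrational state, and every structure on the path carries its own amount of it. What does it do here? We see that going from electronic energy to electronic energy with zero-point energy at B3LYP-D3(BJ)/def2-SVP in the gas phase raises the barrier, counted from the separated molecules, by 1.1 kcal/mol. On the board this stands as an 18.2 kcal/mol barrier in electronic energy with zero-point energy above the separated molecules at ωB97M-V/def2-TZVP//B3LYP-D3(BJ)/def2-SVP in the gas phase.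

Next comes the enthalpy, where going from electronic energy to enthalpy at B3LYP-D3(BJ)/def2-SVP in the gas phase moves the barrier, counted from the separated molecules, by 0.5 kcal/mol, which counts as about the same. The computed value is a 17.6 kcal/mol barrier in enthalpy above the separated molecules at ωB97M-V/def2-TZVP//B3LYP-D3(BJ)/def2-SVP in the gas phase.

How does the number respond to the next step along our list? Here going from electronic energy to free energy (harmonic, 1 atm) at B3LYP-D3(BJ)/def2-SVP in the gas phase raises the barrier, counted from the separated molecules, by 14.7 kcal/mol. We write down a 31.8 kcal/mol barrier in free energy (harmonic, 1 atm) above the separated molecules at ωB97M-V/def2-TZVP//B3LYP-D3(BJ)/def2-SVP in the gas phase.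

What about the low modes, which the harmonic treatment handles in its own way? With the other treatment, going from electronic energy to free energy (low modes after Grimme, 1 atm) at B3LYP-D3(BJ)/def2-SVP in the gas phase raises the barrier, counted from the separated molecules, by 15.1 kcal/mol. That entry is a 32.2 kcal/mol barrier in free energy (low modes after Grimme, 1 atm) above the separated molecules at ωB97M-V/def2-TZVP//B3LYP-D3(BJ)/def2-SVP in the gas phase.

The last choice is the standard state. In the harmonic treatment, going from electronic energy to free energy (harmonic, 1 M) at B3LYP-D3(BJ)/def2-SVP in the gas phase raises the barrier, counted from the separated molecules, by 12.8 kcal/mol, and we obtain a 30.0 kcal/mol barrier in free energy (harmonic, 1 M) above the separated molecules at ωB97M-V/def2-TZVP//B3LYP-D3(BJ)/def2-SVP in the gas phase. For the other treatment of the low modes, going from electronic energy to free energy (low modes after Grimme, 1 M) at B3LYP-D3(BJ)/def2-SVP in the gas phase raises the barrier, counted from the separated molecules, by 13.2 kcal/mol. The final line on our board is a 30.3 kcal/mol barrier in free energy (low modes after Grimme, 1 M) above the separated molecules at ωB97M-V/def2-TZVP//B3LYP-D3(BJ)/def2-SVP in the gas phase.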